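The groups on the reacting atoms can be read straight off the drawing: `O=C(c1ccc([C:3]#[N+:6][S-:8])cc1)C(F)(F)F.Cl[C:2]#[CH:7]>>O=C(c1ccc(-[c:3]2[n:6][s:8][cH:7][c:2]2Cl)cc1)C(F)(F)F`. On the left stands a nitrile sulfide, a chain of C3, N6 and S8 with a triple bond C3-N6, a positive charge on N6 and a negative charge on S8. C3 carries a benzene ring, and at the para position of that ring sits a ketone whose carbonyl carbon bears a trifluoromethyl group. S8 is the end of the chain and carries nothing further. The partner is chloroacetylene, an alkyne of two carbons: C2 bears the chlorine, C7 bears a hydrogen, and C2-C7 is the triple bond. Two bonds form in this step: C3-C2 joins the carbon end of the chain to the chlorine-bearing alkyne carbon, and S8-C7 joins the sulfur end to the hydrogen-bearing one. No bond is drawn as breaking; C3-N6 and C2-C7, both triple on the left, end up as bonds of the new ring. The product has a new five-membered ring of three carbons, one nitrogen and one sulfur. Around that ring C3 bears the benzene ring, C2 the chlorine and C7 the hydrogen, and S8 links N6 to C7.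

37 reactions that we have computed ourselves make up a card (the numbers of one class's reactions, counted together) of this reaction's class: each is, as drawn, a 1,3-dipolar cycloaddition of a nitrile sulfide to an alkyne; they all pair a nitrile sulfide with a terminal alkyne; for each the path counted is the one that bonds the substituted carbon of the alkyne to the carbon end of the dipole. The setting: electronic energy, ωB97M-V/def2-TZVP//B3LYP-D3(BJ)/def2-SVP, the gas phase; a barrier is measured from the separated molecules. The barriers on the card centre on a median of 11.8 kcal/mol and, for eight of ten, stay between 10.7 kcal/mol and 12.5 kcal/mol. Tried on its own members, each left out in turn, the median of the others misses the calculated barrier by 0.6 kcal/mol on the mean; 100% of these estimates lie within two kcal/mol. For this reaction the estimate, the median of the other members, is 11.8 kcal/mol. Calculated, this reaction's barrier is 11.9 kcal/mol. Against the card's middle eight tenths this barrier lies inside the span. Estimate and calculation lie 0.1 kcal/mol apart, the estimate too low; on the mean the card errs by 0.6 kcal/mol, so this miss is the smaller. At the saddle point, C3-C2: between 2.38 Å and 2.40 Å in eight of ten of the card's reactions, 2.38 Å by the card's estimate, 2.38 Å in the calculation; S8-C7: between 2.66 Å and 2.68 Å in eight of ten of the card's reactions, 2.67 Å by the card's estimate, 2.67 Å in the calculation.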